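The reaction as drawn is `C[SiH2:7][CH2:1]/[CH:6]=[CH:5]/C#N>>C[SiH2:7][C@H:5](C#N)[CH:6]=[CH2:1]`. In the reactant, silicon Si7 carries one methyl group and two hydrogens, and its remaining bond runs to the methylene carbon C1. C1 stands next to C6, which bears one hydrogen and is joined by a double bond, drawn (E), to C5. C5 bears one hydrogen and the cyano group. The molecule is an open-chain nitrile with no ring, and silicon and the cyano group sit at opposite ends of the three-carbon unit C1, C6, C5. Two bonds to silicon change in the one step drawn: the Si7-C5 bond forms at the carbon with the cyano group, and the Si7-C1 bond breaks at the methylene carbon. Within the carbon unit, the C1-C6 bond rises to a double bond and the C6-C5 bond drops to a single bond. The product is an isomer of the reactant in which C5 is a stereocentre bearing silicon, and C1 is the terminal methylene end of a vinyl group. This reaction's class has a card (a summary in numbers, counted over reactions of one class), which rests on 51 reactions of our own computing; each is, as drawn, a 1,3-silyl shift of an allylsilane; these reactions all start from an allylsilane with an (E) group at position 3 and one methyl group and two hydrogens on silicon. Measured from the minimum at the reactant end of the path, every barrier here is an electronic energy at ωB97M-V/def2-TZVP//B3LYP-D3(BJ)/def2-SVP in the gas phase. With 47.5 kcal/mol as their median, eight of ten of the card's barriers fall between 43.3 kcal/mol and 50.6 kcal/mol. With each member left out in turn, the median of the others misses its barrier by 2.5 kcal/mol on the mean and comes within two kcal/mol for 53% of them. For this reaction the estimate, the median of the other members, is 47.5 kcal/mol. For this reaction the calculation gives a barrier of 44.7 kcal/mol. That lies inside the span of the card's middle eight tenths. Estimate and calculation lie 2.8 kcal/mol apart, the estimate too high; on the mean the card errs by 2.5 kcal/mol, so this miss is about as large. At the saddle point, eight of ten of the card's reactions show Si7-C5 at 2.32 Å to 2.39 Å; estimate 2.36 Å, calculation 2.41 Å; eight of ten of the card's reactions show Si7-C1 at 2.34 Å to 2.46 Å; estimate 2.41 Å, calculation 2.44 Å.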